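Question: for the step `N[C:6](N)=[N:5][CH2:2][CH:8]=O>>N[C:6](N)([N:5]=[CH2:2])[CH:8]=O`, what did a forecaster working from the structures alone say about the transition state and the barrier, and what does the calculation give?

The forecaster thought of a shift of the formyl group from one carbon to another, with the nitrogen between them changing the neighbour to which it holds its double bond. The drawn structures show the same four changes. In the reactant `N[C:6](N)=[N:5][CH2:2][CH:8]=O` the formyl carbon C8 is bonded to the methylene carbon C2. In the product `N[C:6](N)([N:5]=[CH2:2])[CH:8]=O` it is bonded to C6, the carbon that carries the two amino groups. C2-C8 breaks and C6-C8 forms. C6-N5 drops to a single bond, and C2-N5 rises to a double bond. The reacting atoms C2, N5, C6 and C8 form a ring of four atoms at the transition state.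

The forecaster reasoned that C8 would be held partly by C2 and partly by C6 in that ring. Both partial bonds were expected to be long and alike. The forecaster argued that the breaking bond should be the shorter of the two, since it judged the step to cost energy and pictured the migrating carbon as not yet arrived, but this reasoning runs Hammond's postulate backwards: a step that costs energy tends to have a later, more product-like saddle point. The saddle point was expected to be central. For the barrier the forecaster reasoned that a ring of four atoms should be an orbitally unfavourable setting for a migrating carbon group. It mistakenly thought that the formyl carbon would lack an empty orbital suited to bridging (the carbonyl π* orbital can in fact play that part), and it expected that the carbonyl group would help only slightly. The forecaster held that the amino groups would help C6 to take up the incoming carbon, but that giving up their conjugation would add to the cost. From this the forecaster concluded that the climb should be a demanding one.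

Now the calculation, geometry first. The saddle point shows lengths of 2.18 Å for C6-C8 and 2.17 Å for C2-C8 at the transition state. For what follows on bonding, the charges are IAO charges and the bond orders are of Wiberg's kind, in the IAO basis, at B3LYP-D3(BJ)/def2-SVP on the data set's geometries. The two bonds to the migrating carbon appear as C6-C8 with a bond order of 0.27 at the transition state and C2-C8 with a bond order of 0.42. The two bonds at the nitrogen appear as C2-N5 with a bond order of 1.28 and C6-N5 with a bond order of 1.29. On how far each of the bonds to the formyl carbon has come: C6-C8 has made 29% of its change in bond order, and C2-C8 has made 59% of its change in bond order. On the pair as a whole: on average the two forming and breaking bonds stand at 44% of their change in bond order. The calculation also gives a synchronicity of 0.66 at the transition state. The carbons of the ring carry a charge of 0.20 e on C8 at the transition state, a charge of -0.32 e on C2 and a charge of 0.31 e on C6.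

The question of height needs a convention: the level is B3LYP-D3/TZVP in the gas phase and the energies are given in electronic energy, unless something else is named; a barrier is counted from the reactant as the data set optimised it on its own. The energies are the RGD1 data set's own, at B3LYP-D3/TZVP; the set assigned the saddle point to this reaction with a trained classifier and reports no path followed from it at a DFT level; bond orders and charges are ours, at B3LYP-D3(BJ)/def2-SVP on the data set's geometries. The calculation gives a barrier of 77.9 kcal/mol in electronic energy at B3LYP-D3/TZVP in the gas phase (above the reactant as the data set optimised it on its own). Between the two sides it gives a reaction energy of 22.5 kcal/mol in electronic energy at B3LYP-D3/TZVP in the gas phase (between the molecules of the two sides, each as the data set optimised it on its own). For the way back it gives a reverse barrier of 55.4 kcal/mol in electronic energy at B3LYP-D3/TZVP in the gas phase (above the product as the data set optimised it on its own).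

The verdicts come item by item. On the forming bond: the blind forecast of 2.15 Å for C6-C8 at the transition state came out 0.03 Å too short, which counts as a hit. On the breaking bond: the forecast of 2.05 Å for C2-C8 came out 0.12 Å too short, which counts as a hit. On the position of the saddle point: the blind forecast that the transition state would be central holds: the transition state is central. On the height: the blind forecast of 48.0 kcal/mol for the barrier in electronic energy at B3LYP-D3/TZVP in the gas phase (above the reactant as the data set optimised it on its own) came out 29.9 kcal/mol too low.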